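The forecaster could see the structures, the bonds that change and what was asked. It could see no number from the calculation. The step as drawn is `Fc1cc(ccc1)SC[C@H:6]1O[C@@H](n2c3c(c(ncn3)N[C@@H]3CCOC3)nc2)[C@@H]([C@@H:1]1[O:8][C:5](C)=[O:3])O>>C[C:5](=[O:8])[OH:3].[C@@H]1(O)[CH:1]=[C:6](CSc2cccc(F)c2)O[C@H]1n1cnc2c(N[C@@H]3CCOC3)ncnc12`.

As drawn, the step is a loss of acetic acid from an acetate.

What can be read from the drawing alone? In the reactant, the acetate oxygen O8 sits on C1 of a five-membered ring. The neighbouring ring carbon C6 bears H6, the ring oxygen and a sulfur-bearing methylene group. O3-H6 forms, while O8-C1 and C6-H6 break. C1-C6 becomes double, C5-O3 drops to a single bond and C5-O8 becomes double.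

What would a reader of these structures infer from that? The forecaster reasoned that O3 would reach across to take H6 from C6. It assumed that cleavage of the carbon-oxygen bond would run ahead of the hydrogen transfer. It reasoned that C1 would carry partial positive charge and that the acetate would take on carboxylate character. A secondary C1 should give a lower barrier than a primary ester would. The forecaster judged that inductive withdrawal by the neighbouring hydroxyl-bearing carbon and the ring oxygen would offset part of that gain. The ring oxygen should also help in a different way, by activating H6 and stabilising the developing enol ether double bond. The forecaster expected O8-C1 to be stretched at the transition state and H6 to be in flight. It guessed one barrier and two distances.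

How large is the barrier, then? A neural network potential named OrbMol v2 produced the energies and structures. The potential was fitted to ωB97M-V/def2-TZVPD. A small network taught on like steps at the potential's target DFT level adjusted the electronic energies and left the geometries unchanged. The scale is gas-phase electronic energy, from the minimum at the start of the path.

The calculation finds a 49.9 kcal/mol barrier, and the blind guess of 48.0 kcal/mol for the barrier ended up 1.9 kcal/mol too low. The barrier rests on a single starting conformer.

How do the two sides of the step compare? That question has its own answer, a 2.0 kcal/mol reaction energy, between the two end minima, where the products lie together as one complex.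

What has to be known about the bonds of the acetate and the ring? Bond orders are of Wiberg's kind, taken from GFN2-xTB. The computed structure has C5-O3 with a bond order of 1.45 at the saddle and C5-O8 with a bond order of 1.45, beside C1-C6 with a bond order of 1.31.

And how much of the bond to the incoming hydrogen exists? The optimised structure has O3-H6 with a bond order of 0.29 and an O3-H6 distance of 1.43 Å in the transition structure. For comparison there is an O3-H6 distance of 0.98 Å at the end of the path.

That leaves the two bonds with a figure to check. What is the state of the carbon-oxygen bond at C1? The calculation reports O8-C1 with a bond order of 0.23 in the transition structure. Its distances are an O8-C1 distance of 1.44 Å at the reactant end and an O8-C1 distance of 2.14 Å at the transition state. The forecast of 2.10 Å for O8-C1 was 0.04 Å too short.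

What of the hydrogen on C6? Here the computed values are C6-H6 with a bond order of 0.50, then a C6-H6 distance of 1.10 Å at the path's reactant end and a C6-H6 distance of 1.26 Å at the saddle point. The forecast of 1.30 Å for C6-H6 turned out 0.04 Å too long. Electronic energies include no zero-point energy, while a hydrogen moves in this step. Not drawn is a hydrogen bond at all three points, from a hydroxyl hydrogen to O8.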